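The step is drawn as `CC(=O)/[CH:5]=[N+:4](/C)[O-:9].CO/[CH:2]=[CH:7]/C#N>>CO[C@@H:2]1[C@H:5](C(C)=O)[N:4](C)[O:9][C@H:7]1C#N`. On the left, C5 carries an acetyl group and is doubly bonded to N4, which bears a methyl group and a formal positive charge. N4 is also joined to O9, which holds the formal negative charge. In the second molecule, C2 bears a methoxy group, C7 bears a cyano group, and these two carbons are joined by a double bond. On the right stands a five-membered ring of C2, C5, N4, O9 and C7, closed by the new bonds C5-C2 and O9-C7. C5-N4 drops to a single bond, and C2-C7 drops to a single bond. The step drawn here, read from left to right, is a 1,3-dipolar cycloaddition of a nitrone to an alkene.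

The forecaster reasoned that the acetyl group would make C5 electrophilic. It reasoned that the methoxy group on C2 and the cyano group on C7 would leave C7 the electron-rich end of the alkene and C2 the electron-poor end. To the forecaster the pairing of C5 with C2 and of O9 with C7 was the less natural match. That mismatch should raise the barrier relative to an ideal activated nitrone addition. One would expect a step that trades two pi bonds for two new single bonds to run clearly downhill. The forecaster reasoned that lost conjugation of the acetyl, methoxy and cyano groups would temper this gain. It expected the weak nitrogen-oxygen single bond of the ring to temper it as well, leaving a value that would be negative but not extreme.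

The question now is how high the saddle point lies, and one saddle point can carry several correct numbers. Unless something else is named, barriers are counted from the separated molecules and given in electronic energy, in the gas phase, at ωB97M-V/def2-TZVP//B3LYP-D3(BJ)/def2-SVP. The transition state computed for this step is the endo one; the exo one lies lower in energy. The calculation finds a 19.0 kcal/mol barrier at ωB97M-V/def2-TZVP//B3LYP-D3(BJ)/def2-SVP in the gas phase, in electronic energy, above the separated molecules. The blind forecast of 17.5 kcal/mol for the barrier in electronic energy above the separated molecules at ωB97M-V/def2-TZVP//B3LYP-D3(BJ)/def2-SVP in the gas phase lies 1.5 kcal/mol under the calculated value and counts as a hit.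

The bare electronic energy is only the first of these definitions. Zero-point energy is the vibrational energy that a molecule retains even in its lowest vibrational state. With that term the count stands at a 19.5 kcal/mol barrier at ωB97M-V/def2-TZVP//B3LYP-D3(BJ)/def2-SVP in the gas phase, in electronic energy with zero-point energy, above the separated molecules. For enthalpy, the corresponding entry is a 19.0 kcal/mol barrier at ωB97M-V/def2-TZVP//B3LYP-D3(BJ)/def2-SVP in the gas phase, in enthalpy, above the separated molecules. Free energy brings a 33.0 kcal/mol barrier at ωB97M-V/def2-TZVP//B3LYP-D3(BJ)/def2-SVP in the gas phase, in free energy (harmonic, 1 atm), above the separated molecules. Treating the low modes after Grimme yields a 33.4 kcal/mol barrier at ωB97M-V/def2-TZVP//B3LYP-D3(BJ)/def2-SVP in the gas phase, in free energy (low modes after Grimme, 1 atm), above the separated molecules. A change of standard state then leads to a 31.1 kcal/mol barrier at ωB97M-V/def2-TZVP//B3LYP-D3(BJ)/def2-SVP in the gas phase, in free energy (harmonic, 1 M), above the separated molecules, and with the Grimme treatment to a 31.5 kcal/mol barrier at ωB97M-V/def2-TZVP//B3LYP-D3(BJ)/def2-SVP in the gas phase, in free energy (low modes after Grimme, 1 M), above the separated molecules.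

Where the count begins is the next question. A second starting point gives a 27.6 kcal/mol barrier at ωB97M-V/def2-TZVP//B3LYP-D3(BJ)/def2-SVP in the gas phase, in electronic energy, above the complex of the two partners. Free energy from this same zero comes to a 30.5 kcal/mol barrier at ωB97M-V/def2-TZVP//B3LYP-D3(BJ)/def2-SVP in the gas phase, in free energy (harmonic, 1 atm), above the complex of the two partners.

The remaining question is where the step leads. The path ends with a -13.4 kcal/mol reaction energy at ωB97M-V/def2-TZVP//B3LYP-D3(BJ)/def2-SVP in the gas phase, in electronic energy, between the minima at the two ends of the path. The geometry calculation gives a -3.4 kcal/mol reaction energy at B3LYP-D3(BJ)/def2-SVP in the gas phase, in electronic energy, between the minima at the two ends of the path. The two sides also show a -22.0 kcal/mol reaction energy at ωB97M-V/def2-TZVP//B3LYP-D3(BJ)/def2-SVP in the gas phase, in electronic energy, between the separate, relaxed molecules of the two sides. The blind forecast of -23.0 kcal/mol for the reaction energy in electronic energy between the separate, relaxed molecules of the two sides at ωB97M-V/def2-TZVP//B3LYP-D3(BJ)/def2-SVP in the gas phase lies 1.0 kcal/mol under the calculated value and counts as a hit.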